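`[CH:9]#[N+:5][CH2-:4].FC(F)(F)c1ccc([C:1]#[CH:2])cc1>>FC(F)(F)c1ccc([C:1]2=[CH:2][CH:9]=[N:5][CH2:4]2)cc1`

`[CH:9]#[N+:5][CH2-:4].CC(C)(C)[C:1]#[CH:2]>>CC(C)(C)[C:1]1=[CH:2][CH:9]=[N:5][CH2:4]1`

The two reactions shown share their class: either one, taken from left to right as drawn, is a 1,3-dipolar cycloaddition of a nitrile ylide to an alkyne.

The whole change between the two drawings is the group on C1: the 4-(trifluoromethyl)phenyl member has a 4-(trifluoromethyl)phenyl group there, the tert-butyl member a tert-butyl group. Left-hand side, both members: the same nitrile ylide plus a terminal alkyne. In the ylide, C9 is the hydrogen-bearing carbon triply bonded to N5, which carries the positive charge, and C4 is the methylene end with the negative charge. In the alkyne, C2 is the end carbon with its hydrogen and C1 the inner carbon. Right-hand side, both members: one neutral molecule with a five-membered ring that contains one nitrogen. Read round the ring, the atoms are C1, C2, C9, N5 and C4. Two bonds form, C9-C2 and C4-C1. No bond is gone outright. C2-C1 is triple on the left-hand side and double on the right-hand side, the ylide's carbon-nitrogen triple bond is drawn double in the ring, and the formal charges on N5 and C4 are gone. The changed group sits directly on C1, one of the atoms whose bonds change: on an alkyne carbon on the left, on a ring carbon on the right. In the tert-butyl member, the group's quaternary carbon is bonded to C1. In the 4-(trifluoromethyl)phenyl member, a benzene ring carbon is bonded to C1, and the trifluoromethyl group stands at the para position of that benzene ring, not on or next to any atom whose bonds change.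

Only the medium changes; the reaction energies stay electronic and at B3LYP-D3(BJ)/def2-SVP; a difference of 1.0 kcal/mol or less is too close to call; above that, the lower reaction energy is the more negative or less positive one; right-hand side less left-hand side, taken between the separate, relaxed molecules of the two sides: that is either member's reaction energy; the same structures, those optimised in the gas phase, are used in both media.

The 4-(trifluoromethyl)phenyl member has a reaction energy of -93.6 kcal/mol in the gas phase, the tert-butyl member one of -92.1 kcal/mol; the two differ by 1.5 kcal/mol, with the 4-(trifluoromethyl)phenyl member the lower.

In a conductor-like polarizable continuum model of acetonitrile the 4-(trifluoromethyl)phenyl member shows a reaction energy of -93.3 kcal/mol, the tert-butyl member one of -91.2 kcal/mol, so that the 4-(trifluoromethyl)phenyl member lies 2.1 kcal/mol lower.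

The tert-butyl member's reaction energy less the 4-(trifluoromethyl)phenyl member's equals the energy of an exchange on paper, in which the tert-butyl member's reaction runs forwards and the 4-(trifluoromethyl)phenyl member's backwards.

As the medium changes, the 4-(trifluoromethyl)phenyl member's reaction energy shifts by +0.3 kcal/mol, the tert-butyl member's by +0.9 kcal/mol; the difference was +1.5 kcal/mol and becomes +2.1 kcal/mol: a change of 0.6 kcal/mol.

For 330 counted pairs from 305 reactions of the class, a pair's difference changes by a median of 0.3 kcal/mol, against 1.0 kcal/mol for a reaction energy alone, both as sizes; in eight pairs out of ten the change is 0.6 kcal/mol or less; for the 193 pairs that can be ranked in the gas phase, the ranking in the conductor-like model of acetonitrile is the same in 177, reversed in none and too close to call in 16; this pair is one of the pairs counted for the class.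

If a pair is a new one of this class, estimate the difference in the conductor-like model of acetonitrile by the one in the gas phase; eight times out of ten the two lie within 0.6 kcal/mol; the lower member stays the lower in 177 of 193 pairs that can be ranked; one reaction energy alone shifts by 1.0 kcal/mol in the median, at least double the 0.3 kcal/mol of a difference; what is measured is the change of medium, not the error of the continuum model.

Held against that rule, this pair's difference changes by 0.6 kcal/mol, within the rule's 0.6 kcal/mol; in the gas phase as in the conductor-like model of acetonitrile, the lower reaction energy belongs to the 4-(trifluoromethyl)phenyl member.

How often such an estimate holds was counted on some computed cases of the class; for further cases it may hold less often.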